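Looking at `F[C:5][F:8].CC[C:3]#[C:2]OC(F)(F)F>>CC[C:3]1=[C:2](OC(F)(F)F)[C@@:5]1(F)[F:8]`, the forecaster thought of the two fluorine atoms on C5. The step drawn here, read from left to right, is an addition of a singlet carbene to an alkyne (a cyclopropene forms). Partner A is `F[C:5][F:8]`, which bears C5 and F8, and partner B is `CC[C:3]#[C:2]OC(F)(F)F`, which bears C2 and C3. C2 bears an oxygen with a trifluoromethyl group on it, and C3 bears an ethyl group. In the drawn product the new bonds C5-C3 and C5-C2 close a three-membered ring, and C3-C2 stands as a ring double bond.

The forecaster reasoned that lone pairs on the fluorine atoms would feed the empty p orbital of the carbene and temper its reactivity. The electronic barrier was therefore expected to stay in place rather than vanish. The forecaster assumed that bringing two molecules together would add an entropic cost, and it concluded on a free-energy barrier from those two terms. For the forming bonds the ether oxygen was the expected guide. Its lone pair should push density onto the remote carbon C3, even with the trifluoromethyl group draining some of its donor strength. An electrophilic carbene should then point its empty orbital toward C3. The ethyl group was expected to act as a mild donor that would leave this preference in place. C5-C3 should therefore be the shorter bond at the transition state, and C5-C2 should be the longer one. The forecaster judged that the geometry would still be reactant-like, and it concluded that the transition state would be early.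

In the calculation, the path runs in one stage, and the saddle point has a single imaginary frequency of 322i cm-1. For the energies, energies are given in free energy (low modes after Grimme, 1 atm) at ωB97M-V/def2-TZVP//B3LYP-D3(BJ)/def2-SVP in the gas phase, unless something else is named, and a barrier is counted from the separated molecules. The climb from the two molecules comes out as a barrier of 18.6 kcal/mol in free energy (low modes after Grimme, 1 atm) above the separated molecules at ωB97M-V/def2-TZVP//B3LYP-D3(BJ)/def2-SVP in the gas phase. The blind forecast of 20.0 kcal/mol for the barrier in free energy (low modes after Grimme, 1 atm) above the separated molecules at ωB97M-V/def2-TZVP//B3LYP-D3(BJ)/def2-SVP in the gas phase lies 1.4 kcal/mol over the calculated value and counts as a hit. Over the whole step the calculation arrives at a reaction energy in free energy (low modes after Grimme, 1 atm) between the separate, relaxed molecules of the two sides at ωB97M-V/def2-TZVP//B3LYP-D3(BJ)/def2-SVP in the gas phase that comes to -42.5 kcal/mol. Splitting the saddle-point energy into its parts, the electronic distortion energy of partner A at B3LYP-D3(BJ)/def2-SVP in the gas phase, 0.5 kcal/mol, is smaller than that of partner B, 5.2 kcal/mol. Beside these stands an electronic interaction energy of -6.1 kcal/mol between the two distorted partners at the transition state at B3LYP-D3(BJ)/def2-SVP in the gas phase.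

Now the geometry of the saddle point. The optimised structure has a C5-C3 distance of 2.57 Å at the transition state. The forecast of 2.15 Å for C5-C3 is 0.42 Å shorter than the calculated value. The other new bond appears with a C5-C2 distance of 2.09 Å. The forecast of 2.55 Å for C5-C2 is 0.46 Å longer than the calculated value. The forecast that C5-C3 would be the shorter forming bond does not hold: C5-C2 is the shorter one. For comparison, the calculation closes the ring with a C5-C3 distance of 1.47 Å at the product end of the path and a C5-C2 distance of 1.44 Å.

The electronic side needs a definition: by bond order is meant the Wiberg bond order in the IAO basis, by charge the IAO charge, at B3LYP-D3(BJ)/def2-SVP. Among the frontier orbitals, the gap from the HOMO of partner B to the LUMO of partner A at B3LYP-D3(BJ)/def2-SVP, 4.8 eV, is smaller than the gap from the HOMO of partner A to the LUMO of partner B at B3LYP-D3(BJ)/def2-SVP, 9.1 eV. Partner A has taken up 0.11 e of charge at the transition state, and partner B has given up 0.11 e of charge at the transition state.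

How far have the bonds come? The saddle point carries a C5-C3 bond order of 0.24 at the transition state and a C5-C2 bond order of 0.30, beside a C3-C2 bond order of 2.43. C5-C3 has covered 23% of the way to its product bond order, and C5-C2 has covered 28% of the way to its product bond order. The two forming bonds have made 26% of their change in bond order on average. The blind forecast that the transition state would be early holds: the saddle point is early.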